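`C[CH2:3][OH:7].CCC[C:6](COC)=[O:5]`

C3 in `C[CH2:3][OH:7]` carries a methyl group, the oxygen O7 and the hydrogen H3, and O7 carries the hydrogen H7. C6 in `CCC[C:6](COC)=[O:5]` is a carbonyl carbon double-bonded to O5, and it carries a propyl group and a methoxymethyl group.

What does the drawing change? The step is `C[CH2:3][OH:7].CCC[C:6](COC)=[O:5]>>C[CH:3]=[O:7].CCC[C@H:6](COC)[OH:5]`. The step drawn here, read from left to right, is an uncatalysed transfer of two hydrogens from an alcohol to a carbonyl group. H3-C6 forms and H7-O5 forms, H3-C3 breaks and O7-H7 breaks. C3-O7 rises to a double bond, and C6-O5 drops to a single bond.

How would the step run, judged from the structures alone? The forecaster pictured H3 moving to C6 as a hydride equivalent and H7 moving to O5 as a proton. The forecaster assumed that all four drawn bond changes would occur at one saddle point. The forecaster reasoned that only the hydroxyl hydrogen would polarize the ketone oxygen. The methoxymethyl group should make C6 a slightly better hydride acceptor. The propyl and methoxymethyl arms would have to tilt away from the approaching ethanol. The forecaster concluded that these two effects would nearly cancel.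

Where would the two sides stand in energy? The forecaster reasoned that taking two hydrogens from ethanol would cost more than adding them to the ketone would return. The alkyl groups on C6 should already stabilize the carbonyl. The methoxy group should partly offset this by destabilizing the ketone. A contact between the new hydroxyl and the ether oxygen should help as well. The forecaster concluded that the step would be uphill.

How high is the saddle point? Unless the sentence names something else, read every energy as electronic energy at ωB97M-V/def2-TZVP on geometries from B3LYP-D3(BJ)/def2-SVP in the gas phase and every barrier as measured from the separated molecules. The calculation arrives at a 27.8 kcal/mol barrier in electronic energy above the separated molecules at ωB97M-V/def2-TZVP//B3LYP-D3(BJ)/def2-SVP in the gas phase. On the height of that climb, the blind forecast of 47.0 kcal/mol for the barrier in electronic energy above the separated molecules at ωB97M-V/def2-TZVP//B3LYP-D3(BJ)/def2-SVP in the gas phase was 19.2 kcal/mol too high.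

Does that figure depend on the functional? Level after level on the same structures (the saddle point and the minima on both sides, from B3LYP-D3(BJ)/def2-SVP), the barrier in electronic energy above the separated molecules in the gas phase reads 18.9 kcal/mol at B3LYP-D3(BJ)/def2-SVP, 26.7 kcal/mol at M06-2X/def2-TZVP, 26.7 kcal/mol at ωB97X-D/def2-TZVP and 27.8 kcal/mol at ωB97M-V/def2-TZVP.

How far does each stand from the level of the geometry? With B3LYP-D3(BJ)/def2-SVP as the reference, M06-2X/def2-TZVP//B3LYP-D3(BJ)/def2-SVP gives a barrier, counted from the separated molecules, that is 7.8 kcal/mol higher, in electronic energy in the gas phase. Likewise, with B3LYP-D3(BJ)/def2-SVP as the reference, ωB97X-D/def2-TZVP//B3LYP-D3(BJ)/def2-SVP gives a barrier, counted from the separated molecules, that is 7.8 kcal/mol higher, in electronic energy in the gas phase.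

What does a surrounding continuum do to the climb? Going from the gas phase to a conductor-like polarizable continuum model of acetonitrile at B3LYP-D3(BJ)/def2-SVP, in electronic energy, raises the barrier, counted from the separated molecules, by 2.2 kcal/mol, and going from the gas phase to the SMD (solvation model based on density) continuum model of acetonitrile at B3LYP-D3(BJ)/def2-SVP, in electronic energy, raises the barrier, counted from the separated molecules, by 1.7 kcal/mol. Next, going from the gas phase to a conductor-like polarizable continuum model of toluene at B3LYP-D3(BJ)/def2-SVP, in electronic energy, raises the barrier, counted from the separated molecules, by 1.3 kcal/mol, and going from the gas phase to the SMD (solvation model based on density) continuum model of toluene at B3LYP-D3(BJ)/def2-SVP, in electronic energy, raises the barrier, counted from the separated molecules, by 1.2 kcal/mol.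

Where does the step lead? The path ends with a reaction energy of 2.4 kcal/mol in electronic energy between the minima at the two ends of the path at ωB97M-V/def2-TZVP//B3LYP-D3(BJ)/def2-SVP in the gas phase. Beside it stands a reaction energy of 3.8 kcal/mol in electronic energy between the minima at the two ends of the path at B3LYP-D3(BJ)/def2-SVP in the gas phase. Then comes a reaction energy of 0.6 kcal/mol in electronic energy between the separate, relaxed molecules of the two sides at ωB97M-V/def2-TZVP//B3LYP-D3(BJ)/def2-SVP in the gas phase. The blind forecast of 3.0 kcal/mol for the reaction energy in electronic energy between the separate, relaxed molecules of the two sides at ωB97M-V/def2-TZVP//B3LYP-D3(BJ)/def2-SVP in the gas phase was 2.4 kcal/mol too high.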